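`C[CH2:1][B-:8]1([N:4](C)[Cl:3])OCCO1`

Start with the boron. B8 carries an ethyl group, the two oxygens of a five-membered ring and the nitrogen N4, and it bears the formal negative charge. N4 carries a methyl group and the chlorine Cl3, and C1 is the methylene end of the ethyl group, the carbon attached to boron. The reaction as drawn is `C[CH2:1][B-:8]1([N:4](C)[Cl:3])OCCO1>>C[CH2:1][N:4](C)[B:8]1OCCO1.[Cl-:3]`. The step drawn here, read from left to right, is a shift of carbon from boron to nitrogen with loss of chloride. Three bonds change in the drawing: C1-N4 forms, C1-B8 breaks and N4-Cl3 breaks. The nitrogen stays on boron, and chloride leaves.

How high is the barrier to this shift? And when a chemist quotes that barrier, which number is meant, given that one saddle point can be described in several kinds of energy and from more than one starting point? The setting, unless another is named: electronic energy, ωB97M-V/def2-TZVP//B3LYP-D3(BJ)/ma-def2-SVP (with p functions on hydrogen), a conductor-like polarizable continuum model of tetrahydrofuran, with a barrier measured from the reactant at its lowest located minimum; the geometries were optimised in that medium too.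

The saddle point comes with an 18.3 kcal/mol barrier in electronic energy above the reactant at its lowest located minimum at ωB97M-V/def2-TZVP//B3LYP-D3(BJ)/ma-def2-SVP (with p functions on hydrogen) in a conductor-like polarizable continuum model of tetrahydrofuran. What happens to that figure as the corrections go on, one at a time? Zero-point energy is the vibrational energy that a molecule keeps even in its lowest vibrational state. With that term in place, the calculation has a 17.6 kcal/mol barrier in electronic energy with zero-point energy above the reactant at its lowest located minimum at ωB97M-V/def2-TZVP//B3LYP-D3(BJ)/ma-def2-SVP (with p functions on hydrogen) in a conductor-like polarizable continuum model of tetrahydrofuran. The next rung of the ladder is a 17.6 kcal/mol barrier in enthalpy above the reactant at its lowest located minimum at ωB97M-V/def2-TZVP//B3LYP-D3(BJ)/ma-def2-SVP (with p functions on hydrogen) in a conductor-like polarizable continuum model of tetrahydrofuran. Free energy comes next, as a 17.6 kcal/mol barrier in free energy (harmonic, 1 atm) above the reactant at its lowest located minimum at ωB97M-V/def2-TZVP//B3LYP-D3(BJ)/ma-def2-SVP (with p functions on hydrogen) in a conductor-like polarizable continuum model of tetrahydrofuran. A different treatment of the low modes brings a 17.5 kcal/mol barrier in free energy (low modes after Grimme, 1 atm) above the reactant at its lowest located minimum at ωB97M-V/def2-TZVP//B3LYP-D3(BJ)/ma-def2-SVP (with p functions on hydrogen) in a conductor-like polarizable continuum model of tetrahydrofuran. The standard state is the last choice on the ladder, and changing it gives a 17.6 kcal/mol barrier in free energy (harmonic, 1 M) above the reactant at its lowest located minimum at ωB97M-V/def2-TZVP//B3LYP-D3(BJ)/ma-def2-SVP (with p functions on hydrogen) in a conductor-like polarizable continuum model of tetrahydrofuran. Its partner for the low-mode treatment is a 17.5 kcal/mol barrier in free energy (low modes after Grimme, 1 M) above the reactant at its lowest located minimum at ωB97M-V/def2-TZVP//B3LYP-D3(BJ)/ma-def2-SVP (with p functions on hydrogen) in a conductor-like polarizable continuum model of tetrahydrofuran.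

Where does the count begin? All of these figures share the zero named at the outset. The path has a starting point of its own, the minimum at its reactant end, and counting from there yields a 16.9 kcal/mol barrier in electronic energy above the minimum at the reactant end of the path at ωB97M-V/def2-TZVP//B3LYP-D3(BJ)/ma-def2-SVP (with p functions on hydrogen) in a conductor-like polarizable continuum model of tetrahydrofuran.

Where does the step lead? The step has a reaction energy that comes to -70.8 kcal/mol in electronic energy between the minima at the two ends of the path at ωB97M-V/def2-TZVP//B3LYP-D3(BJ)/ma-def2-SVP (with p functions on hydrogen) in a conductor-like polarizable continuum model of tetrahydrofuran. The path also has a reaction energy that comes to -79.5 kcal/mol in electronic energy between the minima at the two ends of the path at B3LYP-D3(BJ)/ma-def2-SVP (with p functions on hydrogen) in a conductor-like polarizable continuum model of tetrahydrofuran.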